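`c1coc([C@@H:5]2[CH:8]=[CH:6][O:1]2)n1`

A: The bonds that change are O1-C5, O1-C6, C8-C5 and C6-C8, in this step: `c1coc([C@@H:5]2[CH:8]=[CH:6][O:1]2)n1>>c1coc(/[CH:5]=[CH:8]/[CH:6]=[O:1])n1`.

B: What happens to each of them?

A: O1-C5 breaks. O1-C6 rises to a double bond, C8-C5 rises to a double bond, and C6-C8 drops to a single bond. The four-membered ring of the reactant is gone in the product, and the five-membered ring stays as drawn.

A: As drawn, from left to right, this step is a four-electron ring opening of a 2H-oxete.

B: How high is the climb to the saddle point, and which kind of energy do we quote for it?

A: We fix the terms first: what follows is electronic energy at ωB97M-V/def2-TZVP on geometries from B3LYP-D3(BJ)/def2-SVP in the gas phase wherever nothing else is named, with each barrier counted from the reactant at its lowest located minimum. On those terms the opening has a barrier in electronic energy above the reactant at its lowest located minimum at ωB97M-V/def2-TZVP//B3LYP-D3(BJ)/def2-SVP in the gas phase that comes to 23.4 kcal/mol.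

B: That is the bare electronic energy. What comes with zero-point energy?

A: The step then has a barrier in electronic energy with zero-point energy above the reactant at its lowest located minimum at ωB97M-V/def2-TZVP//B3LYP-D3(BJ)/def2-SVP in the gas phase that comes to 22.0 kcal/mol. On the geometry level, going from electronic energy to electronic energy with zero-point energy at B3LYP-D3(BJ)/def2-SVP in the gas phase lowers the barrier, counted from the reactant at its lowest located minimum, by 1.4 kcal/mol.

B: And the enthalpy?

A: Here the step shows a barrier in enthalpy above the reactant at its lowest located minimum at ωB97M-V/def2-TZVP//B3LYP-D3(BJ)/def2-SVP in the gas phase that comes to 21.9 kcal/mol.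

B: Now the free energy, please.

A: The harmonic treatment gives a barrier in free energy (harmonic, 1 atm) above the reactant at its lowest located minimum at ωB97M-V/def2-TZVP//B3LYP-D3(BJ)/def2-SVP in the gas phase that comes to 22.2 kcal/mol.

B: What becomes of that with the low modes treated after Grimme?

A: The step then has a barrier in free energy (low modes after Grimme, 1 atm) above the reactant at its lowest located minimum at ωB97M-V/def2-TZVP//B3LYP-D3(BJ)/def2-SVP in the gas phase that comes to 22.0 kcal/mol.

B: What remains is the standard state. What is that?

A: The standard state of a free energy for a dissolved species is the reference condition of a fixed concentration, in place of a fixed pressure.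

B: And the barrier on that reference?

A: The harmonic treatment gives a barrier in free energy (harmonic, 1 M) above the reactant at its lowest located minimum at ωB97M-V/def2-TZVP//B3LYP-D3(BJ)/def2-SVP in the gas phase that comes to 22.2 kcal/mol. The Grimme treatment gives a barrier in free energy (low modes after Grimme, 1 M) above the reactant at its lowest located minimum at ωB97M-V/def2-TZVP//B3LYP-D3(BJ)/def2-SVP in the gas phase that comes to 22.0 kcal/mol.

B: Where does the step lead?

A: The step has a -29.1 kcal/mol reaction energy in electronic energy between the minima at the two ends of the path at ωB97M-V/def2-TZVP//B3LYP-D3(BJ)/def2-SVP in the gas phase. The path has a -35.7 kcal/mol reaction energy in electronic energy between the minima at the two ends of the path at B3LYP-D3(BJ)/def2-SVP in the gas phase.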